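Every bond survives the step, and the end is drawn exactly as the start. Case A, `[c:1]1([cH:2]cc(Cl)c[c:6]1[Cl:8])-[c:7]1[n:9]nc2nnc(N3CCCC3)[n:5][n:4]12`, joins a dichlorophenyl ring through C7-C1 to the five-membered ring of a fused system whose six-membered ring carries a pyrrolidine. Case B, `[cH:10]1ccc[c:18]([Cl:12])[c:15]1-[c:17]1[n:13]ncc2[n:16]1[n:14]c(c2-c1ccccc1F)OCc1ncnn1C`, joins a chlorophenyl ring through C17-C15 to the six-membered ring of a fused system whose five-membered ring carries a fluorophenyl group and a triazolylmethoxy group. The step, each time, is a biaryl-type turn through the plane. Both axes link a benzene ring to a nitrogen-rich fused system, and the passage through the plane brings both edges of the benzene ring against that system at once. The source of the geometries and energies is the neural network potential OrbMol v2. The drawings part at the ring holding the axis: C7 lies in a five-membered ring, whereas C17 lies in a six-membered ring. Around C7-C1 of case A, C6 bears a chlorine, C2 bears a hydrogen, N4 belongs to a fused ring and N9 is bare. Around C17-C15 of case B, N16 belongs to a fused ring, N13 is bare, C18 bears a chlorine and C10 bears a hydrogen. In the flat form of case A N4 lines up with C2, and N9 with C6. The angle between the two ring planes of case A goes from about 50° in the form it leaves to 0° in the transition state and to about 50° in the form it reaches. The ring atom N5 is bonded to N4 and reaches toward the hydrogen on that edge. Where N4 of case A passes C2, the nearest approach is N5···H2 at 2.15 Å. At the transition state, where N9 of case A meets C6, N9···Cl8 is down to 2.91 Å. C7-C1 of case A is 1.47 Å at all three points. At the transition state N16 of case B faces C10 and N13 faces C18. The twist about C17-C15 of case B moves from about 70° through 1° at the transition state to about 65°. The ring atom N14 is bonded to N16 and holds the same place as N5 in the other drawing. On the edge where N16 of case B faces C10, the closest contact at the saddle point is N14···H10 at 2.03 Å. On the edge where N13 of case B faces C18, the closest contact at the transition state is N13···Cl12 at 2.82 Å. C17-C15 of case B reads 1.49 Å at the saddle point, against 1.48 Å in the form it leaves and 1.48 Å in the form it reaches. Numbers mean gas-phase electronic energy, measured from the starting minimum. The computation gives a 2.6 kcal/mol barrier for case A and a climb of 9.6 kcal/mol to the saddle point for case B. One starting conformer of each molecule was followed. The end of case A lies at 0.1 kcal/mol against the start, which counts as level. Each molecule has one computed transition state here, and others may exist. End minus start of case B is 0.7 kcal/mol, too little to call one the lower. The potential was fitted to ωB97M-V with def2-TZVPD. Set side by side, the two climbs compare as follows. Case A passes over a barrier 7.0 kcal/mol lower than that of case B. The pyrrolidine of case A and the fluorophenyl and triazolylmethoxy groups of case B sit on the ring fused to the one holding the axis. These molecules differ in more than the groups beside the axis.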